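Look at what sits on the diene before anything else. The reaction as drawn for the bromo case is `Br/[CH:4]=[CH:5]/[CH:8]=[CH2:1].N#C[C:6](C#N)=[CH2:3]>>N#C[C:6]1(C#N)[C@H:4](Br)[CH:5]=[CH:8][CH2:1][CH2:3]1`. Here the diene `[CH2:1]=[CH:8]/[CH:5]=[CH:4]/Br` meets the alkene `[CH2:3]=[C:6](C#N)C#N`, and the methoxy case swaps that diene for `[CH2:1]=[CH:8]/[CH:5]=[CH:4]/OC`. Everything else stays the same. C1 and C3 are plain methylene ends with nothing on them. C6 carries two cyano groups. C4 carries the group that changes, bromo in one member and methoxy in the other. Two bonds form, C1-C3 and C4-C6, so a six-membered carbon ring closes. The changed group therefore sits directly on an atom that gains a bond.

The forecaster reasoned that the two cyano groups would make the alkene a very strong acceptor. It expected a strongly polarized transition state with cationic character on C4. It argued that the group on C4 would decide the barrier through how well it stabilized that cationic character. The forecaster expected the methoxy oxygen to help through its lone pair. It expected the bromo group to donate weakly and to pull density away inductively. The forecaster concluded that the methoxy member would have the lower barrier, and it guessed the size of the gap.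

What follows is electronic energy at ωB97M-V/def2-TZVP on geometries from B3LYP-D3(BJ)/def2-SVP in the gas phase, with each barrier counted from the separated molecules, wherever nothing else is named. The blind forecast that the methoxy member would have the lower barrier holds: the barrier in electronic energy above the separated molecules at ωB97M-V/def2-TZVP//B3LYP-D3(BJ)/def2-SVP in the gas phase for the methoxy member, 7.5 kcal/mol, is lower than that for the bromo member, 13.8 kcal/mol. On the size of the gap, the blind forecast of 6.0 kcal/mol for the gap by which the methoxy member would lie below the other, both barriers taken in electronic energy above the separated molecules at ωB97M-V/def2-TZVP//B3LYP-D3(BJ)/def2-SVP in the gas phase, came out 0.3 kcal/mol too small, which counts as a hit. With the group on C4 as the one change, the barrier in electronic energy above the separated molecules at ωB97M-V/def2-TZVP//B3LYP-D3(BJ)/def2-SVP in the gas phase of the bromo member lies 6.3 kcal/mol above that of the methoxy member.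

Now each transition state in turn. Bond orders are Wiberg bond orders in the IAO basis and charges are IAO charges, at B3LYP-D3(BJ)/def2-SVP. The bond to ask about is C4-C6, on the very carbon that carries the changed group. C4-C6 stands at 14% of its change in bond order at the transition state of the bromo member, and C4-C6 stands at 9% of its change in bond order at the transition state of the methoxy member. Next comes the other new bond, C1-C3, at the plain methylene ends. At the transition state of the bromo member, C4-C6 is less advanced than C1-C3, and at the transition state of the methoxy member, C4-C6 is less advanced than C1-C3. The two members are about the same in the share of its change in bond order that C1-C3 has made and the charge on C3, all at the transition state. The transition state is early in both members.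

Then the charges on the reacting carbons, starting with the atom that carries the change. At C4, the charge on C4 at the transition state of the methoxy member, 0.14 e, is more positive than that at the transition state of the bromo member, -0.17 e. At C6, the carbon with the two cyano groups, the charge on C6 at the transition state of the bromo member, -0.12 e, is more positive than that at the transition state of the methoxy member, -0.16 e. At the other end of the diene, the calculation has C1 with a charge of -0.25 e at the transition state of the bromo member and C1 with a charge of -0.27 e at the transition state of the methoxy member.

That leaves the place where the step ends, with the ring closed. Here the reaction energy in electronic energy between the separate, relaxed molecules of the two sides at ωB97M-V/def2-TZVP//B3LYP-D3(BJ)/def2-SVP in the gas phase for the bromo member, -45.1 kcal/mol, is lower than that for the methoxy member, -41.9 kcal/mol. Finally, on the barriers once more, the barrier in electronic energy above the separated molecules at B3LYP-D3(BJ)/def2-SVP in the gas phase for the bromo member, 6.0 kcal/mol, is higher than that for the methoxy member, 0.0 kcal/mol.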